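What could the forecaster see, and what not? It saw the two drawn structures, the bonds that change, and nothing computed. The reactant `N[c:5]1[cH:7][cH:4][cH:6][n:2]1[CH3:1]` is a five-membered ring with a methyl group, C1, on the ring nitrogen N2 and an amino group on the neighbouring ring carbon C5. In the product `N[C@:5]1([CH3:1])[CH:7]=[CH:4][CH:6]=[N:2]1` the methyl group stands on C5, beside the amino group. Between the two drawings C1-N2 breaks and C1-C5 forms. The three atoms C1, N2 and C5 make up the ring of reacting atoms at the saddle point.

What has to be known before a barrier can be named? The forecaster reasoned, mistakenly, that a saturated carbon shifting between two neighbouring atoms of a neutral molecule has no easy orbital match, whereas here the move is a symmetry-allowed sigmatropic shift across the ring's diene unit. It pictured the methyl carbon bridged between N2 and C5, and it expected both partial bonds to be long. The forecaster argued that the stabilisation of the reactant ring would be given up in the step. It thought that the amino group would make C5 a poor acceptor for the migrating group. From these costs, as it saw them, the forecaster expected a very high barrier. The forecaster assumed that the product would lie well above the reactant, so it expected a transition state that looks like the product. It therefore guessed a late transition state.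

The energies at ωB97X-D3/def2-TZVP are electronic energies in the gas phase, each side as the set optimised it: the energies and the saddle point come from the data set of Grambow, Pattanaik and Green, which checked that the motion of the imaginary mode fits the bonds that change and reports no path followed down from the saddle point. Ours, at B3LYP-D3(BJ)/def2-SVP on the set's geometries, are the bond orders (Wiberg, IAO basis), the IAO charges and any energy named at that level.

The sceptic's first question is where the methyl carbon stands at the saddle point. For the new bond the optimised structure has C1-C5 measuring 1.96 Å at the transition state, set beside C1-C5 measuring 1.53 Å in the product. On that distance, the blind forecast of 2.05 Å for C1-C5 at the transition state is 0.09 Å longer than the calculated value and counts as a hit. What of the bond to nitrogen? The reactant shows C1-N2 measuring 1.44 Å in the reactant, and the saddle point shows C1-N2 measuring 1.91 Å at the transition state. The forecast of 2.00 Å for C1-N2 is 0.09 Å longer than the calculated value and counts as a hit.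

Is this stationary point a saddle point at all? The frequencies show a single imaginary frequency of 797i cm-1.

A length alone does not tell what is left of a bond, and the bond orders are the next thing to ask for. The analysis finds a C1-C5 bond order of 0.41 at the transition state and a C1-N2 bond order of 0.45. What about the ring bonds? Around the ring there are an N2-C6 bond order of 1.38, a C6-C4 bond order of 1.41 and a C4-C7 bond order of 1.46. The bond next to the migration terminus shows a C7-C5 bond order of 1.28.

Does charge collect anywhere among the three reacting atoms? The methyl carbon carries a charge of -0.29 e on C1 in the reactant and a charge of -0.31 e on C1 at the transition state. Nitrogen has a charge of -0.07 e on N2 in the reactant and a charge of -0.26 e on N2 at the transition state. The receiving carbon bears a charge of 0.14 e on C5 in the reactant and a charge of 0.24 e on C5 at the transition state.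

Now the energies; how do the two sides stand to one another? The calculation gives a reaction energy of 12.5 kcal/mol. For the way back there is a 50.9 kcal/mol reverse barrier above the product. How high is the forward climb? It comes out as a 63.5 kcal/mol barrier above the reactant. Against this number, the blind forecast of 62.0 kcal/mol for the barrier lies 1.5 kcal/mol under the calculated value and counts as a hit.

One question remains: how far has each of the two bonds come at the saddle point? By the bond orders, C1-C5 has made 42% of its change in bond order at the transition state, and C1-N2 has made 55% of its change in bond order. On average the two forming and breaking bonds stand at 48% of their change in bond order. As to the look of the saddle point, the blind forecast that the transition state would be late does not hold: this is a central transition state.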